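In `[CH:9]#[N+:3][S-:2].CC(=O)O[CH:7]=[C:5](C)C>>CC(=O)O[C@@H:7]1[CH:9]=[N:3][S:2][C:5]1(C)C`, the bonds to be made are C9-C7 and S2-C5, and those to be reduced in order are C9-N3 and C7-C5. As drawn, from left to right, this step is a 1,3-dipolar cycloaddition of a nitrile sulfide to an alkene.

What is the molecule on the left? It is a chain of three atoms, C9, N3 and S2. C9 carries one hydrogen and a triple bond to N3. N3 bears the formal positive charge and a single bond to S2, and S2 bears the formal negative charge.

What is its partner? It is an alkene with its double bond between C7 and C5. C7 carries one hydrogen and the oxygen of an acetate group, and C5 carries two methyl groups.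

What stands on the right? It is one neutral molecule, with a five-membered ring of C7, C9, N3, S2 and C5.

How do the bonds differ across the step? C9-C7 forms, and S2-C5 forms. C7-C5 drops to a single bond. C9-N3, triple on the left, is drawn double on the right.

What sits at the reacting atoms in the product? C7 is drawn as a stereocentre. C5 bears S2 beside its two methyl groups.

Reaction energies are differences between the separate, relaxed molecules of the two sides; both levels are run on one set of geometries, from B3LYP-D3(BJ)/def2-SVP; the energies are electronic, in the gas phase.

This step's reaction energy reads -43.3 kcal/mol at B3LYP-D3(BJ)/def2-SVP and -40.7 kcal/mol at B3LYP-D3(BJ)/def2-TZVP; the shift is +2.6 kcal/mol.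

Among the 792 steps counted for this class, the shift has a median of +3.6 kcal/mol, eight of ten from +2.7 kcal/mol to +4.7 kcal/mol; this step, one of those counted, lies under that span.

For a further step of this class, add 3.6 kcal/mol to its reaction energy at B3LYP-D3(BJ)/def2-SVP to estimate the one at B3LYP-D3(BJ)/def2-TZVP, allowing 1.1 kcal/mol (how far that span reaches from its median); what the margin covers is the shift's spread among the counted steps, not the error of either level.

For this step the rule yields -43.3 kcal/mol plus 3.6 kcal/mol, that is -39.7 kcal/mol; the value computed at B3LYP-D3(BJ)/def2-TZVP is -40.7 kcal/mol; the difference, 1.0 kcal/mol, is inside the margin; a step beyond the span's end nearer the median can still lie inside the margin, which is the span's longer side. B3LYP-D3(BJ)/def2-TZVP puts this step's reaction energy too high: on the same geometries ωB97M-V/def2-TZVP gives -51.1 kcal/mol.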